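The forecaster in this case saw the structures, the bonds that change, the level and the medium; it saw no number from the calculation and nothing of the geometry of the transition state. The reaction as drawn is `N1(c2c(F)cc3c(=O)c(C(O)=O)cn(c3c2)C2CC2)[C@H](C)[C@H](C1)[N:8](C)C.[CH2:9](c1ccc(F)cc1)[Br:7]>>OC(c1c(=O)c2c(n(c1)C1CC1)cc(c(F)c2)N1C[C@H]([N+:8]([CH2:9]c2ccc(cc2)F)(C)C)[C@H]1C)=O.[Br-:7]`.

As drawn, the step is a displacement of halide from an alkyl halide by a tertiary amine.

On the left, the substrate bears a dimethylamino group on its four-membered ring, and N8 is the nitrogen of that group. The fluorobenzyl bromide has C9 as its methylene carbon, bonded to Br7 and to the ring that carries the fluorine. Both reactants are drawn neutral. On the right, N8-C9 is a new bond, C9-Br7 is lost, N8 bears a formal positive charge, and Br7 stands apart as bromide.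

The forecaster reasoned that nothing around the two molecules would screen the developing charge separation. The forecaster judged the amine nitrogen a fairly basic centre and bromide a good leaving group. It reasoned that bringing two molecules together would add a free-energy cost on top of the electronic barrier. The forecaster expected C9-Br7 to be strongly stretched at the saddle point because the departing bromide would have to carry negative charge. The forecaster expected N8-C9 to be clearly longer there than a finished bond. It reasoned that a benzylic carbon would tolerate a more open transition state than a methyl centre.

The height of the barrier is the next question.

A neural network potential named OrbMol v2 gave both energies and geometries.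

Counting starts at the separate molecules, in gas-phase free energy (Grimme's treatment of low modes, at 298 K and 1 atm), where nothing else is named.

For this pair of molecules the computation gives a barrier of 34.5 kcal/mol. The blind guess of 25.0 kcal/mol for the barrier turned out 9.5 kcal/mol too low. The path started from one starting conformer.

Then comes the geometry of the transition state. GFN2-xTB gave both the charges and the Wiberg bond orders.

The optimised product has N8-C9 measuring 1.53 Å at the product end of the path. The computed saddle point has an N8-C9 length of 2.00 Å in the transition state. The forecast of 2.12 Å for N8-C9 ended up 0.12 Å too long. This same structure carries N8-C9 with a bond order of 0.34 beside C9-Br7 with a bond order of 0.45.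

The bond to bromine remains: the reactant has C9-Br7 at 1.96 Å at the reactant end, and the saddle point has C9-Br7 measuring 2.59 Å at the saddle point. The guess of 2.50 Å for C9-Br7 lay 0.09 Å too short. The potential approximates ωB97M-V/def2-TZVPD.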